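The reactant `N[C:3]1=[N:7]C[C:5](=O)[NH:8]1` is a ring of five atoms. In it the carbonyl carbon C5 is bonded to N8, which carries a hydrogen, and to a methylene group. That methylene group is bonded in turn to N7. Between the two ring nitrogens stands C3, which bears an exocyclic amino group and is drawn with a double bond to N7. The product `[H]/[N:8]=[C:3](\N)[N:7]1C[C:5]1=O` keeps the methylene group between N7 and C5 but holds them in a ring of three atoms, with the carbonyl oxygen still on C5. N8 now stands outside the ring and keeps its hydrogen. Written with labels, the step is `N[C:3]1=[N:7]C[C:5](=O)[NH:8]1>>[H]/[N:8]=[C:3](\N)[N:7]1C[C:5]1=O`. C5-N7 forms and N8-C5 breaks. In the drawn structures N8-C3 rises to a double bond and C3-N7 drops to a single bond. C3 stays attached to both nitrogens, so the carbonyl carbon moves from one nitrogen to the other, and the reacting atoms C3, N7, C5 and N8 form a ring of four atoms at the transition state.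

From the structures alone, the forecaster reasoned that the lone pair on N7 would attack the carbonyl carbon across the ring. It reasoned that the amide bond to N8 would stay in place during this attack. The cleavage was expected to come only once the new bond had been built up, so that the path would show two stages, formation and then cleavage. The forecaster judged that the product would lie high above the reactant and that the barrier would be larger still. It expected the bent attack within the small ring and the loss of amide conjugation to add to the cost. The transition state should therefore stand late, near the product geometry.

Following the path requires two conventions. For energies, unless something else is named, an energy here is an electronic energy at B3LYP-D3(BJ)/def2-SVP in the gas phase, and a barrier is counted from the minimum at the reactant end of the path. For the bonds, the bond orders are of Wiberg's kind, in the IAO basis. The thing to look at in the middle of the climb is the carbonyl carbon between its two nitrogens: at 49% of the stretch of the path in which the bonds change the electronic energy at B3LYP-D3(BJ)/def2-SVP in the gas phase is 58.7 kcal/mol above the minimum at the reactant end of the path, with C5-N7 at 2.13 Å (bond order 0.22), N8-C5 at 2.11 Å (0.42). The sequence can then be stated: the blind forecast that C5-N7 would change before N8-C5 along the path does not hold: along the path N8-C5 changes before C5-N7. On the form of the path, the forecast that the path would run in two stages does not hold: the path has a single stage.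

What remains is the top of the climb and the place of C5 there. The transition state comes at 70% of the stretch of the path in which the bonds change. Just beyond it the carbonyl carbon can be inspected again: at 75% of the stretch of the path in which the bonds change the electronic energy at B3LYP-D3(BJ)/def2-SVP in the gas phase is 69.2 kcal/mol above the minimum at the reactant end of the path, with C5-N7 at 1.76 Å (bond order 0.55), N8-C5 at 2.38 Å (0.12). The blind forecast that the transition state would be late holds: judged by how far the bond changes have come, the transition state is late. For the height of the saddle point the calculation gives a barrier in electronic energy above the minimum at the reactant end of the path at B3LYP-D3(BJ)/def2-SVP in the gas phase that comes to 70.0 kcal/mol. A single-point energy on the same geometry yields a barrier in electronic energy above the minimum at the reactant end of the path at ωB97M-V/def2-TZVP//B3LYP-D3(BJ)/def2-SVP in the gas phase that comes to 67.7 kcal/mol. Concerning that height, the blind forecast of 55.0 kcal/mol for the barrier in electronic energy above the minimum at the reactant end of the path at B3LYP-D3(BJ)/def2-SVP in the gas phase came out 15.0 kcal/mol too low.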